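Start with me at the reactant end of the path, before any bond has started to change. Take the step as drawn: `N#CC[C:2]#[N+:1][S-:4].c1coc([CH:3]=[O:6])n1>>N#CC[C:2]1=[N:1][S:4][C@@H:3](c2ncco2)[O:6]1`. The step drawn here, read from left to right, is a 1,3-dipolar cycloaddition of a nitrile sulfide to a carbonyl group.

What do you see on the left? The first partner ends in three bonded atoms, C2, N1 and S4. C2 and N1 share a triple bond, N1 carries the formal positive charge, and S4 carries the formal negative charge. C2 also holds a methylene group, and that methylene group holds a cyano group. The second partner is an aldehyde. Its carbon, C3, holds a hydrogen and is joined to O6 by a double bond. The rest of this partner is a five-membered ring with one oxygen and one nitrogen in it.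

Now read the right-hand side. What has joined to what? C2 is bonded to O6 and S4 is bonded to C3, so two bonds form, C2-O6 and S4-C3. N1 and S4 stay joined, and C2, N1, S4, C3 and O6 make up the new ring. C2-N1 is drawn double there, and O6-C3 drops to a single bond. Both formal charges are gone from the drawing. Does any atom leave? None does: every atom on the left comes back on the right, so the two partners simply add to each other. And what stays out of it? The cyano group and the ring with the oxygen and the nitrogen are drawn alike on both sides.

With the bonds named, you can walk the path. Throughout what comes, energies are given in electronic energy at B3LYP-D3(BJ)/def2-SVP in the gas phase and a barrier is counted from the complex of the two partners, unless something else is named. Charges are IAO charges and bond orders are Wiberg bond orders in the IAO basis.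

Look at C2-O6 and S4-C3. Once 26% of the stretch of the path in which the bonds change lies behind, the electronic energy at B3LYP-D3(BJ)/def2-SVP in the gas phase has come to 7.8 kcal/mol above the complex of the two partners; C2-O6 measures 2.16 Å (bond order 0.14), S4-C3 measures 2.75 Å (0.19).

Where does the transition state lie? The transition state is reached at 42% of the stretch of the path in which the bonds change. How high is it? The calculation finds a barrier that comes to 9.9 kcal/mol in electronic energy above the complex of the two partners at B3LYP-D3(BJ)/def2-SVP in the gas phase. Right beside it stands a barrier that comes to 10.3 kcal/mol in electronic energy above the complex of the two partners at ωB97M-V/def2-TZVP//B3LYP-D3(BJ)/def2-SVP in the gas phase. How far have the bonds changed at that point? Judged by how far the bond changes have come at the transition state, 32% on average (under 40% early, over 60% late), the transition state is early; the per cent of the stretch says where it lies on the way, which is another measure. The path has a single stage.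

Once more, look at C2-O6 and S4-C3. Once 74% of the stretch of the path in which the bonds change lies behind, the electronic energy at B3LYP-D3(BJ)/def2-SVP in the gas phase has come to 4.4 kcal/mol below the complex of the two partners; C2-O6 measures 1.47 Å (bond order 0.87), S4-C3 measures 2.38 Å (0.64).

At 74% of that stretch the path is not yet at its end: the energy there lies 17.7 kcal/mol above the minimum at the product end of the path. The step comes out with a reaction energy of -22.1 kcal/mol in electronic energy between the minima at the two ends of the path at B3LYP-D3(BJ)/def2-SVP in the gas phase. For steps of this kind the more reliable ωB97M-V/def2-TZVP puts the reaction energy about 13 kcal/mol lower than B3LYP-D3(BJ)/def2-SVP does, which would make it about -35 kcal/mol for this step.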